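I start with the groups on the metal, shown here in the step: `C[C:7](c1cc(C(N)=O)n(C/C=C/c2ccccc2)c1)=[O:6].[IrH+:1]<-1<-2<-3<-45(<-[NH:5](CC[O:4]5)C)<-[cH]5[cH-]1[cH]2[cH]4[cH]53>>C[C@@H:7](c1cc(C(N)=O)n(C/C=C/c2ccccc2)c1)[OH:6].[Ir+:1]1<-2<-3<-4<-5([O:4]CC[N:5]1C)<-[cH]1[cH-]2[cH]3[cH]4[cH]51`. In the starting complex Ir1 carries cyclopentadienyl and an amino alkoxide. I also read the hydride H1 on that iridium, and H5 on the amine nitrogen N5. Now the partner. Its ketone carbon C7 carries a methyl group and a pyrrole ring. That ring carries a carboxamide, and a cinnamyl chain sits on its nitrogen. The whole is neutral, as the charges drawn on the metal and on its ring cancel. In kind, the step is a transfer of two hydrogens, one from iridium and one from nitrogen, to a carbonyl group. As drawn, C7-H1 and O6-H5 form, and Ir1-H1 and N5-H5 break. Both geometries and energies were obtained with OrbMol v2, which is a neural network potential. At the start and at the end the two molecules form one complex.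

The forecaster saw the structures, the type of step, the method and a remark on the start, but no number. The forecaster took the metal as saturated and kept the ketone outside the coordination sphere, held by a hydrogen bond from H5 to O6, with the hydride moving to C7 ahead of the proton moving to O6. It judged the ketone a poor acceptor, as the pyrrole ring fed electrons into C7 and reduction gave up that conjugation. A strongly hydridic metal hydride, helped by the anionic alkoxide and the ring, was thought to keep the barrier moderate. The forecaster reasoned that the unsaturated amido alkoxide product gained from donation by nitrogen and from a hydrogen bond back from the alcohol, yet it judged that the loss of conjugation and of a saturated metal still left the step uphill in the gas phase. From that uphill step it expected a somewhat late saddle point, with the metal-hydride bond stretched and the new carbon-hydrogen bond well advanced.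

Now the calculation. OrbMol v2 imitates ωB97M-V/def2-TZVPD, and a small network trained at that level on like steps corrected its electronic energies. Zero-point energy is left out of the electronic energies, and a hydrogen moves in this step. Values are gas-phase electronic energy, counted from the starting minimum. The path crosses a saddle point 29.1 kcal/mol above the start. Only one starting conformer and arrangement of the partners was followed. The forecast of 12.0 kcal/mol for the barrier lay 17.1 kcal/mol too low. The second minimum sits 8.2 kcal/mol above the first. For end minus start the forecast was 6.0 kcal/mol, 2.2 kcal/mol too low. That leaves a barrier of 20.9 kcal/mol for the way back.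

I follow the moving atoms next. Ir1-H1 goes from 1.58 Å at the outset to 1.85 Å at the top. N5-H5 is 1.02 Å at the outset and 1.23 Å at the top. C7-H1 is 1.24 Å at the top and 1.10 Å at the finish. At the saddle point the hydride lies nearer to carbon than to the metal but still bridges both, and the proton is on the move. The angle N5-H5-O6 is 169° at the top. The saddle-point length of O6-H5 is left out, as the method fixes it less well. At the finish O6-H5 stands at 0.97 Å. I check the old carbonyl. At the top O6-C7 stands at 1.33 Å; it is 1.22 Å at the outset and 1.43 Å at the finish. Then I return to the metal. At the top Ir1-N5 is 2.08 Å; it is 2.14 Å at the outset and 1.92 Å at the finish. At the outset Ir1-O4 is 2.07 Å, at the top 2.01 Å, at the finish 1.98 Å. Just this one step of the cycle was computed. Last, I set the forecast lengths beside these. The guess for C7-H1 in the transition state, 1.50 Å, proved 0.26 Å too long. The forecast of 1.73 Å for Ir1-H1 at the transition state proved 0.12 Å too short.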